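Start with what is drawn: `COC(=O)[C:4]1=[C:10](OC)[N:2](C)[C:3](=[O:5])[C:9]1=[O:8]>>COC(=O)[C:4](/[C:10](OC)=[N:2]/C)=[C:9]=[O:8].[C-:3]#[O+:5]`. On the left stands a five-membered ring of C4, C10, N2, C3 and C9. C4 carries the methyl ester group, C10 the methoxy group and N2 the methyl group, while C3 and C9 each bear a carbonyl oxygen, O5 on C3 and O8 on C9. So the two carbonyl carbons sit side by side, and C3 has N2 and C9 as its ring neighbours.

On the right, C3 and O5 have left as carbon monoxide. That takes two ring bonds: N2-C3 breaks and C3-C9 breaks. The ring is gone, and the chain that remains runs from N2 through C10 and C4 to C9 and O8. Along that chain N2-C10 rises to a double bond, C4-C10 drops to a single bond and C9-C4 rises to a double bond. C3-O5, double on the left, is drawn triple on the right.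

The step drawn here, read from left to right, is a loss of carbon monoxide from a pyrrole-2,3-dione to an imidoylketene.

What I want to pin down for this step: how high is its saddle point, how far does that number differ from level to level, and what does the reaction energy come to at each level?

The level is B3LYP-D3(BJ)/def2-SVP in the gas phase and the energies are given in electronic energy, unless something else is named; a barrier is counted from the reactant at its lowest located minimum. The saddle point and the minima on both sides were optimised at B3LYP-D3(BJ)/def2-SVP, and every other level here is a single point on those geometries. The geometry's own level has a barrier in electronic energy above the reactant at its lowest located minimum at B3LYP-D3(BJ)/def2-SVP in the gas phase that comes to 46.6 kcal/mol. Now the single points, one at a time. The first carries a barrier in electronic energy above the reactant at its lowest located minimum at B3LYP/6-31G(d)//B3LYP-D3(BJ)/def2-SVP in the gas phase that comes to 44.3 kcal/mol. The second carries a barrier in electronic energy above the reactant at its lowest located minimum at ωB97X-D/def2-SVP//B3LYP-D3(BJ)/def2-SVP in the gas phase that comes to 52.8 kcal/mol. The third has the same name in front of the basis set, with another basis set behind it, and carries a barrier in electronic energy above the reactant at its lowest located minimum at ωB97X-D/6-311+G(d,p)//B3LYP-D3(BJ)/def2-SVP in the gas phase that comes to 47.6 kcal/mol.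

Now the two sides of the reaction, in the same order. The geometry's own level has a 41.4 kcal/mol reaction energy in electronic energy between the separate, relaxed molecules of the two sides at B3LYP-D3(BJ)/def2-SVP in the gas phase. The first single point carries a 35.2 kcal/mol reaction energy in electronic energy between the separate, relaxed molecules of the two sides at B3LYP/6-31G(d)//B3LYP-D3(BJ)/def2-SVP in the gas phase. The second carries a 43.5 kcal/mol reaction energy in electronic energy between the separate, relaxed molecules of the two sides at ωB97X-D/def2-SVP//B3LYP-D3(BJ)/def2-SVP in the gas phase. The third carries a 34.9 kcal/mol reaction energy in electronic energy between the separate, relaxed molecules of the two sides at ωB97X-D/6-311+G(d,p)//B3LYP-D3(BJ)/def2-SVP in the gas phase.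

Last, each barrier set against the geometry's own level, again in that order. For the first single point, in electronic energy in the gas phase, the change from B3LYP-D3(BJ)/def2-SVP to B3LYP/6-31G(d)//B3LYP-D3(BJ)/def2-SVP lowers the barrier, counted from the reactant at its lowest located minimum, by 2.3 kcal/mol. For the second, in electronic energy in the gas phase, the change from B3LYP-D3(BJ)/def2-SVP to ωB97X-D/def2-SVP//B3LYP-D3(BJ)/def2-SVP raises the barrier, counted from the reactant at its lowest located minimum, by 6.3 kcal/mol. And for the third, in electronic energy in the gas phase, the change from B3LYP-D3(BJ)/def2-SVP to ωB97X-D/6-311+G(d,p)//B3LYP-D3(BJ)/def2-SVP raises the barrier, counted from the reactant at its lowest located minimum, by 1.1 kcal/mol.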